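`C1C[N+:1]([O-:4])=[CH:2]C1.CCS(=O)(=O)[C:8]#[N:6]`

A ring of five atoms, O4, N1, C2, N6 and C8, carries every bond change in `C1C[N+:1]([O-:4])=[CH:2]C1.CCS(=O)(=O)[C:8]#[N:6]>>CCS(=O)(=O)[C:8]1=[N:6][C@@H:2]2CCC[N:1]2[O:4]1`. The step drawn here, read from left to right, is a 1,3-dipolar cycloaddition of a nitrone to a nitrile. Partner A is `[O-:4][N+:1]1=[CH:2]CCC1`, which bears N1, C2 and O4, and partner B is `CCS(=O)(=O)[C:8]#[N:6]`, which bears N6 and C8. Partner A is itself a ring of five atoms. Its N1 bears a formal positive charge and its O4 a formal negative charge, and N1 is double-bonded to C2, which carries one hydrogen. In partner B, C8 is triple-bonded to N6 and bears the ethylsulfonyl group. Two bonds form: C2-N6 and O4-C8. C2-N1 drops to a single bond and N6-C8 drops to a double bond. The product holds two rings of five atoms that share one bond, and the sulfonyl group stays on C8.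

How long are the two new bonds at the saddle point? The optimised structure has C2-N6 at 2.11 Å and O4-C8 at 1.78 Å at the transition state. For comparison, the closed ring has a C2-N6 distance of 1.46 Å at the product end of the path and an O4-C8 distance of 1.34 Å. Bond orders are Wiberg bond orders in the IAO basis and charges are IAO charges, at B3LYP-D3(BJ)/def2-SVP. How far has each new bond come on that measure? The bond order of C2-N6 at the transition state, 0.35, is smaller than that of O4-C8, 0.50. C2-N6 stands at 34% of its change in bond order at the transition state, and O4-C8 stands at 45% of its change in bond order. The two forming bonds have made 40% of their change in bond order on average. The bonds already present in the reactants stand at a C2-N1 bond order of 1.38, an N6-C8 bond order of 2.40 and an O4-N1 bond order of 1.11. Where on the way from reactants to product does this structure lie? The saddle point is early, and the path has a single stage.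

Which partner gives up electrons as the ring closes? Partner A has given up 0.19 e of charge at the transition state, and partner B has taken up 0.19 e of charge at the transition state. The atoms at the new bonds carry part of this shift: the calculation has O4 with a charge of -0.55 e at the reactant end of the path and O4 with a charge of -0.40 e at the transition state. On the other partner stand N6 with a charge of -0.19 e at the reactant end of the path and N6 with a charge of -0.32 e at the transition state.

What does it cost to bend each partner into shape, and what comes back? For the energies, what follows is free energy (low modes after Grimme, 1 M) at ωB97M-V/def2-TZVP on geometries from B3LYP-D3(BJ)/def2-SVP in the gas phase wherever nothing else is named, with each barrier counted from the complex of the two partners. The electronic distortion energy of partner A at B3LYP-D3(BJ)/def2-SVP in the gas phase, 22.6 kcal/mol, is larger than that of partner B, 8.5 kcal/mol. Set against this cost is an electronic interaction energy of -33.3 kcal/mol between the two distorted partners at the transition state at B3LYP-D3(BJ)/def2-SVP in the gas phase.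

How high is the step, and how much does the result depend on the functional? With the saddle point and the minima on both sides kept as optimised at B3LYP-D3(BJ)/def2-SVP, the barrier in free energy (low modes after Grimme, 1 M) above the complex of the two partners in the gas phase comes to 15.8 kcal/mol at B3LYP-D3(BJ)/def2-SVP, 17.6 kcal/mol at B3LYP-D3(BJ)/def2-TZVP, 14.7 kcal/mol at M06-2X/6-31G(d), 12.9 kcal/mol at PBE0-D3(BJ)/def2-SVP and 16.4 kcal/mol at ωB97M-V/def2-TZVP. Where does the step end? The path closes with a -17.2 kcal/mol reaction energy in free energy (low modes after Grimme, 1 M) between the minima at the two ends of the path at ωB97M-V/def2-TZVP//B3LYP-D3(BJ)/def2-SVP in the gas phase.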